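`N#Cc1cccc([C@H:6]2[CH:8]=[CH:1][S:7]2)c1`

Take one ring and change one group: the aryl group on C6 is 3-cyanophenyl in one member and 4-fluorophenyl in the other, and nothing else differs. Look at the 3-cyanophenyl member as it reacts: `N#Cc1cccc([C@H:6]2[CH:8]=[CH:1][S:7]2)c1>>N#Cc1cccc(/[CH:6]=[CH:8]/[CH:1]=[S:7])c1`. Its partner starts from `Fc1ccc([C@H]2C=CS2)cc1` and is drawn opening in the same way, `Fc1ccc([C@H:6]2[CH:8]=[CH:1][S:7]2)cc1>>Fc1ccc(/[CH:6]=[CH:8]/[CH:1]=[S:7])cc1`.

Read the drawing with me. Each starting material is a four-membered ring holding one sulfur atom and one carbon-carbon double bond. S7-C6 breaks, and the ring opens to a chain. C8-C6 rises to a double bond, S7-C1 rises to a double bond, and C1-C8 drops to a single bond.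

Where does the change sit? The phenyl ring is attached to C6, an atom that loses a bond. The cyano group and the fluorine stand out on that phenyl ring, on no reacting atom.

So what do you want to ask? How high is the barrier in each member? What does each transition state look like? Where does each step end?

Begin with the barrier, and with how the energies are counted. The setting, unless another is named: electronic energy, ωB97M-V/def2-TZVP//B3LYP-D3(BJ)/def2-SVP, the gas phase, with a barrier measured from the reactant at its lowest located minimum. Now put the two members side by side: from the 4-fluorophenyl member to the 3-cyanophenyl member the barrier in electronic energy above the reactant at its lowest located minimum at ωB97M-V/def2-TZVP//B3LYP-D3(BJ)/def2-SVP in the gas phase goes up by 1.9 kcal/mol, from 21.6 kcal/mol to 23.5 kcal/mol.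

Next, open up the two transition states. Bond orders are Wiberg bond orders in the IAO basis, at B3LYP-D3(BJ)/def2-SVP. Start with S7-C6, the one bond that breaks, with the varied group sitting at its carbon end. How long is it at each saddle point? In the optimised structures, S7-C6 at the transition state of the 4-fluorophenyl member, 2.49 Å, and that bond at the transition state of the 3-cyanophenyl member, 2.48 Å, are about the same. And where on the path does each saddle point stand? For this pair, the transition state is central in both members.

What about the end of the step? Both products are open chains, with the aryl group on C6 and a carbon-sulfur double bond at the far end, between C1 and S7. Compare the two: the reaction energy in electronic energy between the reactant and the product, each at its lowest located minimum at ωB97M-V/def2-TZVP//B3LYP-D3(BJ)/def2-SVP in the gas phase for the 3-cyanophenyl member, -5.9 kcal/mol, is higher than that for the 4-fluorophenyl member, -7.1 kcal/mol.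

Now take the barrier once more, with a second set of numbers for you to hold beside the first. The barrier in electronic energy above the reactant at its lowest located minimum at B3LYP-D3(BJ)/def2-SVP in the gas phase for the 3-cyanophenyl member, 16.0 kcal/mol, is higher than that for the 4-fluorophenyl member, 14.0 kcal/mol.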